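`CC(C)[C-:7]([CH:8]=[CH2:5])[N+:2]#[C:9]C>>CC(C)[C:7]1=[CH:8][CH2:5][C:9](C)=[N:2]1`

`CO[C-:7]([CH:8]=[CH2:5])[N+:2]#[C:9]C>>CO[C:7]1=[CH:8][CH2:5][C:9](C)=[N:2]1`

As drawn, from left to right, either reaction is a 1,5-electrocyclisation of a C-vinyl nitrile ylide.

The single change between the two structures is the group on C7: an isopropyl group, bound through carbon, in the isopropyl member, and a methoxy group, bound through oxygen, in the methoxy member. The rest of the drawing is shared. In each reactant, C7 carries the formal negative charge and N2 the formal positive charge. N2 is triply bonded to C9, which bears a methyl group, and C7 also bears a vinyl group made up of C8 and the terminal methylene carbon C5. In both members one bond forms, C9-C5, and none breaks as drawn. C8-C5 drops to a single bond, N2-C9 drops to a double bond, and C7-C8 rises to a double bond. The changed group stands on C7, an atom outside the new bond, directly bonded to C8 and N2, each of which is joined to one end of C9-C5. Each product is a neutral five-membered ring with one nitrogen atom, two double bonds, a methyl group and the changed group.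

No lower barrier is named where the two lie within 1.0 kcal/mol; the barriers are given in electronic energy, all of them at B3LYP-D3(BJ)/def2-SVP; for either member a barrier is the height above the reactant at its lowest located minimum; each structure is the one optimised in the gas phase, with the solvent model added by a single-point calculation.

The isopropyl member comes to a barrier of 12.7 kcal/mol in the gas phase, the methoxy member to one of 10.1 kcal/mol: the methoxy member has the lower barrier, by 2.6 kcal/mol.

The isopropyl member's barrier stands at 12.4 kcal/mol and the methoxy member's at 10.0 kcal/mol in a conductor-like polarizable continuum model of toluene: the methoxy member has the lower barrier, by 2.4 kcal/mol.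

With the change of medium the isopropyl member's barrier moves by -0.3 kcal/mol and the methoxy member's by -0.1 kcal/mol; the gap between the two, counted as the methoxy member's barrier less the isopropyl member's, changes from -2.6 kcal/mol to -2.4 kcal/mol, by 0.2 kcal/mol.

With 112 pairs of 98 reactions of this class counted, a barrier's move has a median size of 0.1 kcal/mol, a gap's move one of 0.1 kcal/mol, and eight of ten gaps move by no more than 0.3 kcal/mol; the order that is called in the gas phase, in 57 pairs, stands in the conductor-like model of toluene in 53, is turned round in none and is too close to call in 4; this pair is one of those counted.

Should a further pair of this class come up, take the gap in the gas phase as the estimate of the gap in the conductor-like model of toluene, usually to within 0.3 kcal/mol; a barrier by itself moves by 0.1 kcal/mol in the median, no further than a gap (0.1 kcal/mol); the 0.3 kcal/mol comes from the spread of the gaps' moves and says nothing of the error of the continuum model.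

This pair's gap moves by 0.2 kcal/mol, within the allowance of 0.3 kcal/mol; the order of the two holds, with the methoxy member the lower in the gas phase as in the conductor-like model of toluene.

How often such an estimate holds was counted on some computed cases of the class; for further cases it may hold less often.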